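Question: for the ring closure `C[C:2]1=[N:4][N:6]=[C:3](N)C1>>C[C:2]12C[C:3]1(N)[N:6]=[N:4]2`, how far does the computed barrier depend on the level at which the energy is evaluated?

Start from the structures as drawn. The reactant `C[C:2]1=[N:4][N:6]=[C:3](N)C1` is a five-membered ring. C2 carries a methyl group and is doubly bonded to N4. C3 carries an amino group and is doubly bonded to N6. N4 and N6 are joined by a single bond, and one methylene carbon links C2 and C3 on the other side of the ring. In the product `C[C:2]12C[C:3]1(N)[N:6]=[N:4]2` the methyl and amino groups stay where they were, and the methylene carbon still bridges C2 and C3.

What has to happen in between? C3-C2 forms as a new bond across the ring, so the methylene carbon, C2 and C3 make up a three-membered ring in the product, fused to a four-membered ring of C2, C3, N6 and N4. C3-N6 drops to a single bond, C2-N4 drops to a single bond, and N6-N4 rises to a double bond. All of this belongs to the same step, with one saddle point between the two minima.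

The saddle point and the minima on both sides were optimised at B3LYP-D3(BJ)/def2-SVP in the gas phase; every other level is an energy evaluation on those structures. A convention is needed before any energy is quoted: unless something else is named, an energy here is an electronic energy at B3LYP-D3(BJ)/def2-SVP in the gas phase, and a barrier is counted from the minimum at the reactant end of the path.

Three things are open. What does the dispersion term do to the height of this saddle point? What does each of the two other levels do to it? And how high is the barrier itself at every level?

On the dispersion term, at B3LYP-D3(BJ)/def2-SVP, in electronic energy, the D3(BJ) dispersion term moves the barrier, counted from the minimum at the reactant end of the path, by 0.3 kcal/mol, which counts as about the same. Next comes the change of level: in electronic energy in the gas phase, the change from B3LYP-D3(BJ)/def2-SVP to M06-2X/def2-TZVP//B3LYP-D3(BJ)/def2-SVP moves the barrier, counted from the minimum at the reactant end of the path, by 0.3 kcal/mol, which counts as about the same. For the remaining level, in electronic energy in the gas phase, the change from B3LYP-D3(BJ)/def2-SVP to ωB97M-V/def2-TZVP//B3LYP-D3(BJ)/def2-SVP moves the barrier, counted from the minimum at the reactant end of the path, by 0.6 kcal/mol, which counts as about the same.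

Now the heights themselves: keeping the structures of the saddle point and of the minima on both sides as B3LYP-D3(BJ)/def2-SVP gave them, the barrier in electronic energy above the minimum at the reactant end of the path in the gas phase is 78.7 kcal/mol at B3LYP-D3(BJ)/def2-SVP, 78.4 kcal/mol at B3LYP/def2-SVP, 78.4 kcal/mol at M06-2X/def2-TZVP and 78.1 kcal/mol at ωB97M-V/def2-TZVP.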